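Take stock of what sits around the reacting atoms, and read it from the reaction as drawn: `c1cncc([C:2](=[O:7])[SiH3:3])c1>>c1cncc([C:2][O:7][SiH3:3])c1`. The step drawn here, read from left to right, is a 1,2-shift of silicon from carbon to oxygen in an acylsilane.

Start with the left-hand molecule. What is C2 bonded to? It has three neighbours: O7 through a double bond, Si3 through a single bond, and one carbon of a pyridine ring through another single bond. C2 and O7 together make up a carbonyl group. What does Si3 carry beyond C2? Three hydrogens, and nothing else. O7 has C2 as its one neighbour. Now the ring, which has six atoms, five carbons and one nitrogen. A single ring carbon lies between that nitrogen and the ring carbon holding C2. The molecule carries no formal charge, and neither does the one on the right.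

Which bonds have to change? Compare the two sides, label by label. Si3-C2 breaks. Si3-O7 forms. C2-O7 drops to a single bond. That makes one bond lost, one bond new and one bond reduced in order, all among the same three labelled atoms. The ring stays as drawn on both sides, and so do the three silicon-hydrogen bonds. One molecule stands on the left and one on the right, with the same atoms in each.

And what is new on the right? O7 stands between C2 and Si3, with a single bond to each. Si3 bears O7 and its three hydrogens. C2 has two bonds as drawn, one to O7 and one to the ring carbon.

Both barriers count from the reactant at its lowest located minimum, at B3LYP-D3(BJ)/def2-SVP in the gas phase, with geometries and harmonic frequencies of that level; in this class one molecule passes through the saddle point. The energy that vibrations keep at absolute zero, the zero-point energy, differs between starting point and saddle point: that difference is added. The barrier goes from 36.0 kcal/mol in electronic energy to 35.5 kcal/mol with zero-point energy: by -0.5 kcal/mol. In the 81 reactions counted for this class the median correction is -0.7 kcal/mol, four in five from -1.1 kcal/mol to -0.4 kcal/mol. A margin of 0.4 kcal/mol around the electronic barrier less 0.7 kcal/mol took in at least four in five of these reactions: keep it for a further reaction. Here: 35.3 kcal/mol with the median correction, 35.5 kcal/mol by the calculation: 0.2 kcal/mol apart, inside the margin.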